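Here is today's reaction; read it from the left: `Fc1cccc([C@H:9]([CH:3]=[CH2:7])[O:8][C:5]#[N:2])c1>>Fc1cccc(/[CH:9]=[CH:3]\[CH2:7][N:2]=[C:5]=[O:8])c1`. What sits on the reacting atoms? C9 carries one hydrogen, an aromatic ring with a fluorine meta to C9, the oxygen O8 and the alkene carbon C3, and the drawing gives C9 a defined configuration. C3 bears one hydrogen and is double-bonded to C7, a terminal methylene carbon. O8 links C9 to C5, and C5 is triple-bonded to the nitrogen N2: that is the cyanate group. The step drawn here, read from left to right, is a [3,3]-sigmatropic rearrangement of an allylic cyanate or thiocyanate to an isocyanate or isothiocyanate.

Which atoms do you watch? Follow the chain N2, C5, O8, C9, C3, C7 through the reactant: those six are the reacting atoms, and the two ends of the chain are N2 and C7. What is made? N2-C7 forms, and it is the one new bond between atoms that were apart. What is lost? O8-C9 breaks. At the saddle point the six reacting atoms form a ring. What happens to the four bonds in between? C5-O8 rises to a double bond, C9-C3 rises to a double bond, and C3-C7 drops to a single bond. N2-C5 is drawn triple on the left and double on the right. The aromatic ring and its fluorine hold no bond that changes.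

And what do you find on the right? The product is an isocyanate whose nitrogen N2 is bonded to the methylene carbon C7, and its new alkene C9-C3, drawn cis, carries the aromatic ring on C9, which is no longer a stereocentre.

In this class one molecule passes through the saddle point; level, geometries and harmonic frequencies: B3LYP-D3(BJ)/def2-SVP, gas phase; both barriers count from the reactant at its lowest located minimum. Vibrations keep half a quantum each even at absolute zero: the zero-point energy; its change on the way to the saddle point goes into the barrier. The barrier goes from 12.3 kcal/mol in electronic energy to 11.6 kcal/mol with zero-point energy: by -0.7 kcal/mol. 168 reactions counted for the class: a median correction of -0.9 kcal/mol, four in five between -1.4 kcal/mol and -0.6 kcal/mol. For a further reaction of the class: its electronic barrier less 0.9 kcal/mol, margin 0.5 kcal/mol: enough in at least four of five counted reactions. Here: 12.3 kcal/mol less 0.9 kcal/mol leaves 11.4 kcal/mol, against 11.6 kcal/mol computed: 0.2 kcal/mol apart, inside the margin.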